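Let us put the step on the board: `N1=C(O[C@@](C)(C1=O)[CH:7](C)C)N[C@H](c1c(C(F)(F)F)cccc1)C.c1cc2C([N:1]([O:5])C(=O)c2cc1)=O>>c1c(c(ccc1)C(F)(F)F)[C@H](C)NC1=NC([C@]([C:7](C)C)(C)O1)=O.c1c2c(ccc1)C(=O)[N:1]([OH:5])C2=O`.

At first sight the forecaster reasoned that the oxygen-centred radical at O5 would remove the tertiary hydrogen H7 from C7. That should leave a tertiary carbon radical and the neutral hydroxy imide. This is a hydrogen atom transfer to the phthalimide N-oxyl radical.

How high should the barrier be? The forecaster argued that the oxygen-hydrogen bond of the hydroxy imide would be weak for its kind, because delocalisation between nitrogen and oxygen should stabilise the imide oxyl radical. It expected a tertiary carbon-hydrogen bond to be somewhat stronger, which would make the step endothermic. The forecaster judged that the two methyl groups on C7 would help. It reasoned that the neighbouring quaternary ring carbon would withdraw electron density. The forecaster assumed an electrophilic oxyl radical and some charge transfer toward it at the saddle point. That withdrawing neighbour should disfavour the transition state modestly. The forecaster reasoned that zero-point loss of the stretching carbon-hydrogen mode would lower the barrier. Tightening of the two partners should add some back in free energy. The forecaster assumed that a barrier counted from the associated partners would carry no large bimolecular entropy penalty.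

And the lengths? Since the step should be uphill, the transition state should be somewhat late. The forecaster pictured H7 nearer to O5 than to C7.

We turn to the calculation, where the measure is gas-phase free energy (298 K and 1 atm, Grimme's treatment of low modes), from the partners' complex. The neural network potential OrbMol v2 produced both geometries and energies. The potential was fitted to ωB97M-V/def2-TZVPD. Every electronic energy carries a correction from a small network taught on like steps at the potential's target DFT level.

For the whole step we write down a reaction energy of 14.1 kcal/mol between the two end minima, with the products still together as one complex. The climb itself comes out as a 21.6 kcal/mol barrier. The blind guess of 15.0 kcal/mol for the barrier ended up 6.6 kcal/mol too low. The barrier starts from a single conformer and arrangement of the partners, and a lower one may exist.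

Now the geometry. The oxyl oxygen is bonded to N1, and the three pictures give N1-O5 at 1.25 Å in the path's first minimum, N1-O5 at 1.33 Å at the saddle point and N1-O5 at 1.36 Å at the product end.

On the carbon side of the moving hydrogen we read C7-H7 at 1.09 Å at the reactant end of the path and C7-H7 at 1.33 Å in the transition structure. The forecast of 1.32 Å for C7-H7 was 0.01 Å too short.

On the oxygen side, H7-O5 at 0.97 Å at the path's product end stands beside H7-O5 measuring 1.20 Å at the transition state. The forecast of 1.20 Å for H7-O5 turned out right to the printed digit. The thermal terms stem from the uncorrected potential.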